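`[Pd+:4](<-[OH:1][B-:5](O)(O)[c:2]1cccs1)([c:6]1c(nccc1)N1CCC(C(Nc2ccc(cc2)C(C)(C)C)=O)CC1)<-[P:3](c1ccccc1)(C)C`

The thienyl ring is bound through C2 to B5, and the pyridyl ring is bound through C6 to Pd4. The step is `[Pd+:4](<-[OH:1][B-:5](O)(O)[c:2]1cccs1)([c:6]1c(nccc1)N1CCC(C(Nc2ccc(cc2)C(C)(C)C)=O)CC1)<-[P:3](c1ccccc1)(C)C>>[Pd:4](<-[OH:1][B:5](O)O)(<-[P:3](c1ccccc1)(C)C)([c:6]1c(nccc1)N1CCC(C(Nc2ccc(cc2)C(C)(C)C)=O)CC1)[c:2]1cccs1`. The drawing shows a transmetalation from boron to palladium. In the starting complex Pd4 holds the pyridyl ring, the phosphine and O1, while B5 carries the thienyl ring, O1 and the other hydroxyl groups. Behind both energies and geometries stands the neural network potential OrbMol v2. The phosphine is dimethylphenylphosphine, bound through P3. C2 already touches Pd4 at the start, though the drawing shows no bond between the two. Beside C6 the pyridyl ring also bears a piperidine ring, bound through its nitrogen, and that ring carries an amide leading to a tert-butylphenyl group. This is one step of the cycle, from a complex taken as already formed.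

The forecaster saw a cationic square-planar palladium centre already holding the boronate through O1, with the ring of Pd4, O1, B5 and C2 essentially preorganised, and judged that little reorganisation was needed. The electron-rich thienyl carbon C2, attached to an anionic boron, looked like a strong nucleophile lying beside an electrophilic metal. The forecaster therefore anticipated a low barrier, lower than for a plain phenyl group, though not vanishing, as the strained ring and the strongly donating phosphine opposite C2 resisted the shift. A strong driving force suggested a fairly early saddle point, with the forming bond a little longer than in the product and the carbon-boron bond well stretched. In the gas phase, the forecaster reasoned, the collapse of charge separation between cationic palladium and anionic boron, the neutral planar boric acid left behind and the new metal-carbon bond all pushed the step far downhill. Against this it set the thienyl and pyridyl groups sitting cis and the weak hold of the neutral hydroxyl O1 opposite the donating carbon C6.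

What did the calculation find? The potential imitates ωB97M-V in def2-TZVPD. The bond Pd4-C2 is completed, and C2-B5 is lost. Pd4-C2 is 2.36 Å in the form it leaves, 2.15 Å at the transition state and 2.05 Å in the form it reaches. In the form it leaves C2-B5 is 1.65 Å, at the saddle point 1.96 Å. On the forming bond at the saddle point the forecaster said 2.25 Å, which is 0.10 Å too long. The guess for the breaking bond at the transition state, 1.95 Å, was 0.01 Å too short.

Follow the atoms around Pd4 next. At the transition state the four atoms on Pd4 pair off, C2 across from P3 and O1 across from C6. The angle C6-Pd4-C2 moves from 112° in the form it leaves to 97° in the transition structure and to 89° in the form it reaches. Pd4-C6 runs from 2.00 Å through 2.00 Å at the transition state to 1.99 Å. Pd4-P3 moves from 2.23 Å through 2.28 Å at the saddle point to 2.33 Å. The bonds and angles at boron complete the picture. B5-O1 is 1.54 Å in the form it leaves, 1.48 Å at the transition state and 1.40 Å in the form it reaches. In the form it leaves the sum of the three oxygen-boron-oxygen angles at B5 is 330°, at the transition state 340°, in the form it reaches 360°.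

The zero is the first minimum, in gas-phase electronic energy. The step has a barrier of 7.3 kcal/mol. The path was followed from one initial conformer. The forecast of 8.0 kcal/mol for the barrier came out 0.7 kcal/mol too high. The end lies 9.3 kcal/mol below the start. The profile also holds a barrier of 16.6 kcal/mol for the way back. The guess for end minus start, -18.0 kcal/mol, ended up 8.7 kcal/mol too low.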